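We put the reaction on the board: `c1(ccc2NC(=O)/C(=C\c3[nH]ccc3)c2c1)NC(=O)[CH:3]=[CH2:6].C1CCCCC1[C:7]#[N+:2][O-:4]>>C1CCCCC1[C:7]1[CH2:6][C@@H:3]([O:4][N:2]=1)C(Nc1cc2c(cc1)NC(/C2=C\c1[nH]ccc1)=O)=O`. The forecaster thought that both new bonds would form in one step. The forecaster was shown the drawings, the changing bonds, the method and the questions, but no number.

The forecaster reasoned that the two bonds should form at unequal rates. It expected the terminal methylene C6 to bond to the dipole carbon C7 more readily. The forecaster expected the oxygen end of the dipole to reach C3 later because C3 carries the amide group. It thought that the conjugating carbonyl would polarise the alkene and widen this difference only moderately. The bent dipole was thought to reach its two ends unevenly. The forecaster expected the carbon-oxygen distance at the saddle point to be the longer of the two.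

For the barrier, the forecaster reasoned from simple additions of nitrile oxides to unactivated alkenes. It thought the acryloyl group would lower that barrier by narrowing the frontier orbital gap. It assumed that the mildly donating alkyl group on the dipole would help the interaction with the alkene. It argued that contact between the cyclohexane ring and the large substrate should stabilise the transition state further in the gas phase. It expected the attraction of the dipole oxygen to the amide hydrogen to add to this.

Read left to right, the step is a cycloaddition of a nitrile oxide to a terminal alkene.

Let us read the drawing ourselves. C3 carries the amide carbonyl and C6 is the terminal methylene. C7 bears the cyclohexane ring and is joined to N2, which carries O4. On the right these atoms make one ring, and C6-C7 and C3-O4 are its new bonds.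

Now we turn to the calculation. Both energies and geometries were obtained with the neural network potential OrbMol v2. The potential approximates ωB97M-V with def2-TZVPD. A small network taught on like steps at the potential's target DFT level corrected geometries and energies alike. The scale is gas-phase electronic energy, from the isolated molecules.

We begin with the distances. The calculated saddle point has a C6-C7 separation of 2.13 Å at the transition state. The forecast of 2.22 Å for C6-C7 is 0.09 Å longer than the calculated value. On the oxygen side we find a C3-O4 length of 2.26 Å in the transition state. The forecast of 2.40 Å for C3-O4 is 0.14 Å longer than the calculated value. We write next to these C6-C7 measuring 1.51 Å at the end of the path and C3-O4 measuring 1.43 Å at the product end.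

What do the bonds look like electronically in that same picture? GFN2-xTB gave both the charges and the Wiberg bond orders. For the two new bonds we note a C6-C7 bond order of 0.30 in the transition structure and a C3-O4 bond order of 0.19. Among the bonds present in the reactants we read a C6-C3 bond order of 1.63, a C7-N2 bond order of 2.09 and an N2-O4 bond order of 1.37.

The energies come last on our board. For the step as a whole we have a -52.1 kcal/mol reaction energy, between the separate, relaxed molecules of both sides. The climb comes out as a 9.9 kcal/mol barrier. The blind forecast of 9.0 kcal/mol for the barrier lies 0.9 kcal/mol under the calculated value. The path began from one initial conformer. The drawing leaves out a hydrogen bond from a hydrogen on nitrogen to O4, present at the start and at the end.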